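Let us put both reactions on the board and read them slowly. The cyanomethyl member is `C[C-:3]([CH:7]=[CH2:5])[N+:1]#[C:6]CC#N>>C[C:3]1=[CH:7][CH2:5][C:6](CC#N)=[N:1]1`, and the 4-cyanophenyl member is `C[C-:3]([CH:7]=[CH2:5])[N+:1]#[C:6]c1ccc(C#N)cc1>>C[C:3]1=[CH:7][CH2:5][C:6](c2ccc(C#N)cc2)=[N:1]1`. Each starts from a chain in which C6 is triply bonded to N1, N1 is attached to C3, and C3 carries a methyl group and a vinyl group ending in the methylene carbon C5. The group we vary sits on C6: a cyanomethyl group in `C=C[C-](C)[N+]#CCC#N`, a 4-cyanophenyl group in `C=C[C-](C)[N+]#Cc1ccc(C#N)cc1`. Nothing else differs between the two.

Now follow the arrows. C6-C5 is the bond that forms, and in the product C3-C7 rises to a double bond while C7-C5 drops to a single bond and N1-C6 drops from a triple to a double bond. The product as drawn holds a five-membered ring. The group we changed therefore stands directly on an atom that gains a bond.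

That leaves us with three questions. What does swapping this group do to the barrier? What do the two transition states look like? And where does each step end?

The setting, unless another is named: electronic energy, ωB97M-V/def2-TZVP//B3LYP-D3(BJ)/def2-SVP, the gas phase, with a barrier measured from the reactant at its lowest located minimum. Turning to the barrier, going from the 4-cyanophenyl member to the cyanomethyl member raises the barrier in electronic energy above the reactant at its lowest located minimum at ωB97M-V/def2-TZVP//B3LYP-D3(BJ)/def2-SVP in the gas phase by 2.6 kcal/mol, from 9.1 kcal/mol to 11.7 kcal/mol.

Next we go to the saddle points themselves. The charges are IAO charges and the bond orders are of Wiberg's kind, in the IAO basis, at B3LYP-D3(BJ)/def2-SVP. As for the position along the path, the transition state is early in both members. The new bond sits on the very carbon we altered, so we ask about it straight away. How far has C6-C5 come in each member, and what charges do its two carbons carry at that point? The two members are about the same in the share of its change in bond order that C6-C5 has made, the charge on C6 and the charge on C5, all at the transition state.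

We move on to the end of the path, the two ring products. Here the reaction energy in electronic energy between the reactant and the product, each at its lowest located minimum at ωB97M-V/def2-TZVP//B3LYP-D3(BJ)/def2-SVP in the gas phase for the cyanomethyl member, -50.6 kcal/mol, is higher than that for the 4-cyanophenyl member, -53.2 kcal/mol.

We come back to the two barriers once more, with one further pair of energies on the board: the barrier in electronic energy above the reactant at its lowest located minimum at B3LYP-D3(BJ)/def2-SVP in the gas phase for the 4-cyanophenyl member, 11.6 kcal/mol, is lower than that for the cyanomethyl member, 14.0 kcal/mol.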